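Two six-membered rings are drawn, `C[C@H:4]1[CH:8]=[CH:3][CH2:7][N:1]=[N:5]1` and `CC(C)(C)[C@@H:4]1[CH:8]=[CH:3][CH2:7][N:1]=[N:5]1`. In each, N1 and N5 are joined by a double bond and C8 and C3 by another, C7 is a methylene carbon, and C4 carries a hydrogen and the one group that differs: a methyl in the methyl member, a tert-butyl in the tert-butyl member. What has to be settled at the outset is where that group stands relative to the bonds that change. The reaction, `C[C@H:4]1[CH:8]=[CH:3][CH2:7][N:1]=[N:5]1>>C/[CH:4]=[CH:8]\[CH:3]=[CH2:7].[N:1]#[N:5]`, breaks C4-N5 and C7-N1, sets dinitrogen free and leaves a diene. The group sits directly on C4, a carbon that loses its bond to N5.

What would one look for from the structures alone? The forecaster reasoned that both alkyl groups would act almost alike on the breaking C4-N5 bond through their electrons. It reasoned that size would separate them. The forecaster pictured C4 flattening as a double bond to C8 formed. A tert-butyl group facing the C3 end should then pay a penalty that a methyl group would scarcely feel. Opening the ring should relieve some tension in the tert-butyl reactant, and the forecaster judged this relief to weigh less than the penalty. The forecaster expected the methyl member to have the lower barrier, and it guessed a figure for the gap.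

Unless something else is named, an energy here is an electronic energy at ωB97M-V/def2-TZVP on geometries from B3LYP-D3(BJ)/def2-SVP in the gas phase, and a barrier is counted from the reactant at its lowest located minimum. Now the order of the two barriers. The blind forecast that the methyl member would have the lower barrier holds: the barrier in electronic energy above the reactant at its lowest located minimum at ωB97M-V/def2-TZVP//B3LYP-D3(BJ)/def2-SVP in the gas phase for the tert-butyl member, 20.7 kcal/mol, is higher than that for the methyl member, 15.7 kcal/mol. How wide is the gap? The barrier in electronic energy above the reactant at its lowest located minimum at ωB97M-V/def2-TZVP//B3LYP-D3(BJ)/def2-SVP in the gas phase of the tert-butyl member lies 5.0 kcal/mol above that of the methyl member. The blind forecast of 2.0 kcal/mol for the gap by which the methyl member would lie below the other, both barriers taken in electronic energy above the reactant at its lowest located minimum at ωB97M-V/def2-TZVP//B3LYP-D3(BJ)/def2-SVP in the gas phase, came out 3.0 kcal/mol too small.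

Two barriers leave open what the atoms are doing at the top of the climb. The group stands on C4, and the bond to ask about is C4-N5. How long is it at each transition state? C4-N5 at the transition state of the tert-butyl member, 1.80 Å, is shorter than that bond at the transition state of the methyl member, 1.84 Å. C7 is the methylene carbon at the other end of the breaking pair. What of C7-N1? C7-N1 at the transition state of the methyl member, 1.87 Å, is shorter than that bond at the transition state of the tert-butyl member, 1.97 Å. Inside the tert-butyl member, C4-N5 at the transition state of the tert-butyl member, 1.80 Å, is shorter than C7-N1, 1.97 Å.

Lengths leave the progress of each bond open, and bond orders are needed. By bond order is meant the Wiberg bond order in the IAO basis, at B3LYP-D3(BJ)/def2-SVP. For the methyl member, C7-N1 and C4-N5 are about equally far along at the transition state of the methyl member. Across the pair, the mean share of their change in bond order that the two breaking bonds have made at the transition state of the methyl member, 41%, and that at the transition state of the tert-butyl member, 44%, are about the same. How evenly do the two breaking bonds change in each member? The synchronicity at the transition state of the tert-butyl member, 0.89, is smaller than that at the transition state of the methyl member, 0.98. As for the position on the path, the transition state is central in both members.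

Where does the step end? The reaction energy in electronic energy between the separate, relaxed molecules of the two sides at ωB97M-V/def2-TZVP//B3LYP-D3(BJ)/def2-SVP in the gas phase for the methyl member, -37.3 kcal/mol, is lower than that for the tert-butyl member, -33.8 kcal/mol. How far does the effect hang on the level of theory? The barrier in electronic energy above the reactant at its lowest located minimum at B3LYP-D3(BJ)/def2-SVP in the gas phase for the methyl member, 11.9 kcal/mol, is lower than that for the tert-butyl member, 16.4 kcal/mol.

Does the C7-N1 distance go along with the barrier in this pair?

In this pair the lower barrier in electronic energy above the reactant at its lowest located minimum at ωB97M-V/def2-TZVP//B3LYP-D3(BJ)/def2-SVP in the gas phase goes with the shorter C7-N1 distance at the transition state.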